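`CCC[N+:3]([BH-:6](C)C)=[C:4](C)C>>CCC[N:3]([B:6](C)C)[CH:4](C)C`

`COC[N+:3]([BH-:6](C)C)=[C:4](C)C>>COC[N:3]([B:6](C)C)[CH:4](C)C`

Read from left to right, both reactions drawn here are of one class: each is a hydride shift from boron to carbon in the Lewis adduct of a borane and an imine.

Single change: the group on N3 is propyl in the propyl member and methoxymethyl in the methoxymethyl member. Both groups are three-atom chains joined to N3 through a methylene carbon, and the middle chain atom is a carbon in the propyl member and an oxygen in the methoxymethyl member. Everything else in the drawing is shared. Reactant in each case: N3 carries the formal plus charge and is doubly bonded to C4, which holds two methyl groups. N3 is also bonded to B6, which carries the formal minus charge, two methyl groups and H6. Bond changes, the same in both: H6-C4 forms, B6-H6 breaks, and C4-N3 drops to a single bond. B6-N3 is drawn single on both sides. The varied group sits directly on N3, one end of C4-N3, and N3 stands between that group and both C4 and B6. The products carry no formal charges. In each, N3 is singly bonded to the varied group, to B6 and to C4. B6 holds its two methyl groups, and C4 holds the former H6 and its two methyl groups, which makes an isopropyl group on N3.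

The numbers compared are electronic energies in the gas phase; no structure is optimised anew for either level: the geometries are those of B3LYP-D3(BJ)/def2-SVP; the zero of both barriers is the reactant at its lowest located minimum; no lower barrier is named where the two lie within 1.0 kcal/mol.

At B3LYP-D3(BJ)/def2-SVP the barrier is 25.4 kcal/mol for the propyl member and 23.9 kcal/mol for the methoxymethyl member, a gap of 1.5 kcal/mol with the methoxymethyl member as the lower.

The propyl member comes to a barrier of 26.4 kcal/mol at B3LYP-D3(BJ)/def2-TZVP, the methoxymethyl member to one of 24.5 kcal/mol; the methoxymethyl member's is the lower by 1.9 kcal/mol.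

The propyl member's barrier moves by +1.0 kcal/mol from B3LYP-D3(BJ)/def2-SVP to B3LYP-D3(BJ)/def2-TZVP, the methoxymethyl member's by +0.6 kcal/mol; the methoxymethyl member's barrier less the propyl member's makes a gap of -1.5 kcal/mol before the change and of -1.9 kcal/mol after, a move of 0.4 kcal/mol.

Over 115 counted pairs, made of 80 reactions of this class, by size, the median move is 0.3 kcal/mol for a barrier and 0.3 kcal/mol for a gap, and eight gaps of ten move by 0.6 kcal/mol or less; the order that is called at B3LYP-D3(BJ)/def2-SVP, in 75 pairs, stands at B3LYP-D3(BJ)/def2-TZVP in 72, is turned round in none and is too close to call in 3; this pair is among those counted.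

When a further pair of the class is taken up, the gap at B3LYP-D3(BJ)/def2-TZVP is estimated as the gap at B3LYP-D3(BJ)/def2-SVP, plus or minus 0.6 kcal/mol in eight cases of ten; a single barrier moves no further here than a gap: 0.3 kcal/mol in the median against 0.3 kcal/mol; what is counted is what the change of level does to a pair's gap, not the error of either level.

Here the gap moves by 0.4 kcal/mol, which is within the allowance of 0.6 kcal/mol; and the order stands: the lower barrier is the methoxymethyl member's at B3LYP-D3(BJ)/def2-SVP and at B3LYP-D3(BJ)/def2-TZVP.

How often such an estimate holds was counted on some computed cases of the class; for further cases it may hold less often.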